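Question: for the addition `FC(F)(F)[C:7]#[N+:5][O-:4].O=C1C=C(Br)C(=O)[CH:8]=[CH:3]1>>O=C1C=C(Br)C(=O)[C@H:8]2[C:7](C(F)(F)F)=[N:5][O:4][C@@H:3]12`, how high is the barrier, how long are the two forming bonds at the saddle point, and where along the path does that saddle point lie?

The forecaster thought at once of a cycloaddition in which the three-atom unit O4, N5, C7 adds across the C8-C3 double bond. It reasoned that both new bonds would form through one transition state. The forecaster argued that the trifluoromethyl group should pull down both frontier orbitals of its molecule, and it thought the ring alkene would be short of electrons as well. With neither orbital gap expected to be small, the barrier should come out above that for an alkene with electrons to give. The forecaster mistook C7 for the nucleophilic end of the three-atom unit, though in a nitrile oxide that end is the oxygen, and it judged C8 to be the more electrophilic alkene carbon. The carbon-carbon contact was therefore expected to be the shorter of the two at the saddle point, and the oxygen-carbon contact was expected to be the longer. The forecaster pictured the three-atom unit bending out of line, and it thought the alkene carbons would pyramidalize only in part. Its guess for the position of the transition state was central.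

Now the structures and the calculation. To name the molecules, partner A is `[O-:4][N+:5]#[C:7]C(F)(F)F`, which bears O4, N5 and C7, and partner B is `O=C1[CH:3]=[CH:8]C(=O)C(Br)=C1`, which bears C3 and C8. As drawn, C7-C8 forms and O4-C3 forms, which closes a five-membered ring fused to the six-membered ring of partner B; the bromine stands on the other double bond of that ring. The reacting atoms form a ring of five atoms at the saddle point, and the path runs in one stage.

Geometry comes before energy. The optimised saddle point has C7-C8 measuring 2.16 Å at the transition state. On this carbon-carbon distance, the forecast of 2.15 Å for C7-C8 came out 0.01 Å too short, which counts as a hit. The other contact appears as O4-C3 measuring 2.36 Å. The forecast of 2.35 Å for O4-C3 came out 0.01 Å too short, which counts as a hit.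

For the cost of getting there a convention is needed: energies are given in electronic energy at ωB97M-V/def2-TZVP//B3LYP-D3(BJ)/def2-SVP in the gas phase, unless something else is named, and a barrier is counted from the separated molecules. Splitting the climb between the molecules, the electronic distortion energy of partner A at B3LYP-D3(BJ)/def2-SVP in the gas phase, 17.4 kcal/mol, is larger than that of partner B, 4.5 kcal/mol. Set against this stands an electronic interaction energy of -16.5 kcal/mol between the two distorted partners at the transition state at B3LYP-D3(BJ)/def2-SVP in the gas phase. On the orbital side, the gap from the HOMO of partner A to the LUMO of partner B at B3LYP-D3(BJ)/def2-SVP, 4.4 eV, is smaller than the gap from the HOMO of partner B to the LUMO of partner A at B3LYP-D3(BJ)/def2-SVP, 6.8 eV. The calculation arrives at a barrier in electronic energy above the separated molecules at ωB97M-V/def2-TZVP//B3LYP-D3(BJ)/def2-SVP in the gas phase that comes to 10.4 kcal/mol. For the height of the climb, the blind forecast of 13.0 kcal/mol for the barrier in electronic energy above the separated molecules at ωB97M-V/def2-TZVP//B3LYP-D3(BJ)/def2-SVP in the gas phase came out 2.6 kcal/mol too high. The product side lies at a reaction energy in electronic energy between the separate, relaxed molecules of the two sides at ωB97M-V/def2-TZVP//B3LYP-D3(BJ)/def2-SVP in the gas phase that comes to -44.9 kcal/mol.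

There remains the place of the saddle point on the path. A word on definitions: the bond orders are of Wiberg's kind, in the IAO basis and the charges are IAO charges, at B3LYP-D3(BJ)/def2-SVP. By this count C7-C8 has made 32% of its change in bond order at the transition state, and O4-C3 has made 23% of its change in bond order. The alkene bond keeps a bond order of 1.54 for C8-C3. Over both contacts, on average the two forming bonds stand at 27% of their change in bond order. As to position, the blind forecast that the transition state would be central does not hold: this is an early transition state.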